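`CCO[C:5]1=[CH:6][C@@H:7]([Si:2](C)(C)C)[CH:8]=[CH:1]1`

How does the silyl group get from C7 to C8 in `CCO[C:5]1=[CH:6][C@@H:7]([Si:2](C)(C)C)[CH:8]=[CH:1]1>>CCO[C:5]1=[CH:1][C@H:8]([Si:2](C)(C)C)[CH:7]=[CH:6]1`, and how far does the barrier of that step depend on the kind of calculation?

The bond to be made is Si2-C8, and the bond to be broken is Si2-C7. As drawn, from left to right, this step is a [1,5]-sigmatropic shift of a silyl group around a cyclopentadiene ring.

Start with the reactant's ring. It holds five carbons, which run C5, C6, C7, C8, C1 and back to C5. As drawn, it has two double bonds, one between C5 and C6 and one between C8 and C1. C5 carries the ethoxy group, attached through its oxygen, and no hydrogen. C6, C8 and C1 carry one hydrogen each. C7 is the one ring atom with four single bonds: it carries a hydrogen, the trimethylsilyl group and its two ring neighbours, C6 and C8. It is also a stereocentre as drawn. Si2 carries three methyl groups, and they stay on silicon through the step.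

C7 and C8 are direct neighbours, so the silyl group passes to the adjacent ring carbon. The double bonds of the ring have to shift with it. C7-C6 rises to a double bond and C1-C5 rises to a double bond, while C8-C1 drops to a single bond and C5-C6 drops to a single bond.

The product keeps the five-membered ring, and its one ring atom with four single bonds is now C8, a new stereocentre bearing a hydrogen and the trimethylsilyl group. C7 now bears a hydrogen and no silicon.

The geometries come from B3LYP-D3(BJ)/def2-SVP; the barriers, electronic energies in the gas phase, count from the reactant at its lowest located minimum. This step's barrier reads 17.8 kcal/mol at B3LYP-D3(BJ)/def2-SVP and 17.1 kcal/mol at ωB97M-V/def2-TZVP, a move by -0.7 kcal/mol. Among the 212 steps of its class computed alike the median move is -1.7 kcal/mol; between -2.6 kcal/mol and -1.3 kcal/mol lie eight of ten: this step lies over the upper end of that span. Add the class's median to a barrier at B3LYP-D3(BJ)/def2-SVP: in eight of ten or more of these steps the sum lay within 0.9 kcal/mol of the barrier at ωB97M-V/def2-TZVP; on a next step of the class allow for as much. For this step the sum is 16.1 kcal/mol and the barrier at ωB97M-V/def2-TZVP 17.1 kcal/mol: 1.0 kcal/mol apart, outside the allowance.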